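`CC(C)O[c:5]1nc[cH:8][n:2][n:4]1.FC(F)C[C:7]#[CH:6]`

Two carbon-carbon bonds, C5-C6 and C8-C7, have to form and two carbon-nitrogen bonds, C5-N4 and N2-C8, have to break in the step `CC(C)O[c:5]1nc[cH:8][n:2][n:4]1.FC(F)C[C:7]#[CH:6]>>CC(C)O[c:5]1nc[cH:8][c:7](CC(F)F)[cH:6]1.[N:2]#[N:4]`. The ring of `CC(C)O[c:5]1nc[cH:8][n:2][n:4]1` has six atoms, three of them nitrogen. Its isopropoxy group stands on C5. The other molecule, `[CH:6]#[C:7]CC(F)F`, is a terminal alkyne. Its C6 carries the hydrogen and its C7 the difluoroethyl group.

Which atoms end up where? C5 and C8 stand across the ring from each other, C5 joined to N4 and C8 joined to N2, with N2 and N4 bonded to each other. The two alkyne carbons bridge C5 and C8, so the ring of `CC(C)O[c:5]1[cH:6][c:7](CC(F)F)[cH:8]cn1` holds C6 and C7 where N2 and N4 stood, and the nitrogen pair leaves as `N#N`.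

Does the path stop on its way there, at a bicyclic adduct with both new bonds in place and the nitrogen pair still attached?

The step drawn here, read from left to right, is a Diels-Alder reaction of a triazine or pyridazine with an alkyne in which dinitrogen leaves in the same kinetic step. From the saddle point the path followed at this level leads down to the aromatic ring and dinitrogen and passes the bicyclic adduct's geometry without stopping at a minimum.

How high is the saddle point? A height needs a convention: unless something else is named, an energy here is an electronic energy at ωB97M-V/def2-TZVP on geometries from B3LYP-D3(BJ)/def2-SVP in the gas phase and a barrier is counted from the separated molecules. The step then has a barrier that comes to 26.4 kcal/mol in electronic energy above the separated molecules at ωB97M-V/def2-TZVP//B3LYP-D3(BJ)/def2-SVP in the gas phase.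

From where is that height counted? The separated molecules are one zero. The minimum at the reactant end of the path, the complex of the two partners, is another. The same saddle point carries a barrier that comes to 30.4 kcal/mol in electronic energy above the complex of the two partners at ωB97M-V/def2-TZVP//B3LYP-D3(BJ)/def2-SVP in the gas phase.

How far apart do the two zeros lie at the level of the geometries? Counted from the complex of the two partners the barrier in electronic energy at B3LYP-D3(BJ)/def2-SVP in the gas phase is 6.2 kcal/mol higher than counted from the separated molecules. One caution: in a basis of this size each partner borrows the other's basis functions once the two are close, which lowers the complex and the transition state by a few kcal/mol against the separated molecules (basis-set superposition).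

What becomes of the height when the geometries stay and the level changes? With the saddle point and the minima on both sides kept as optimised at B3LYP-D3(BJ)/def2-SVP, the barrier in electronic energy above the separated molecules in the gas phase comes to 23.3 kcal/mol at B3LYP-D3(BJ)/def2-SVP, 22.0 kcal/mol at B3LYP-D3(BJ)/6-31G(d), 27.0 kcal/mol at M06-2X/def2-TZVP, 27.5 kcal/mol at ωB97X-D/6-311+G(d,p) and 26.4 kcal/mol at ωB97M-V/def2-TZVP.

Each of these can be set against the level of the geometries. In electronic energy in the gas phase, the change from B3LYP-D3(BJ)/def2-SVP to B3LYP-D3(BJ)/6-31G(d)//B3LYP-D3(BJ)/def2-SVP lowers the barrier, counted from the separated molecules, by 1.3 kcal/mol. Next, in electronic energy in the gas phase, the change from B3LYP-D3(BJ)/def2-SVP to M06-2X/def2-TZVP//B3LYP-D3(BJ)/def2-SVP raises the barrier, counted from the separated molecules, by 3.7 kcal/mol. Then, in electronic energy in the gas phase, the change from B3LYP-D3(BJ)/def2-SVP to ωB97X-D/6-311+G(d,p)//B3LYP-D3(BJ)/def2-SVP raises the barrier, counted from the separated molecules, by 4.2 kcal/mol.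

Where does the step lead, once the saddle point is passed?

The step has a reaction energy that comes to -95.7 kcal/mol in electronic energy between the minima at the two ends of the path at B3LYP-D3(BJ)/def2-SVP in the gas phase.

It shows a reaction energy that comes to -98.7 kcal/mol in electronic energy between the minima at the two ends of the path at ωB97M-V/def2-TZVP//B3LYP-D3(BJ)/def2-SVP in the gas phase.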